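The path begins at its reactant end, before any bond has started to change, with two molecules that share no bond, and the reaction as drawn is `C[C:3]#[N+:6][O-:2].CO[C:5]1=[CH:8]CCC1=O>>CO[C@@:5]12C(=O)CC[C@@H:8]1[C:3](C)=[N:6][O:2]2`. The step drawn here, read from left to right, is a 1,3-dipolar cycloaddition of a nitrile oxide to an alkene.

The nitrile oxide here is acetonitrile oxide. Its reacting atoms run in a chain from C3 through N6 to O2. C3 is joined to N6 by a triple bond and carries a methyl group. N6 carries a positive formal charge and is joined to O2 by a single bond, and O2 carries the negative formal charge.

The alkene is a cyclopentenone, a carbocycle of five ring atoms. Its double bond is C8-C5. C5 bears a methoxy group through the oxygen of that group, and its other ring neighbour is the ketone carbon. C8 bears one hydrogen, and its other ring neighbour is a methylene group; a second methylene group links that one to the ketone carbon. As drawn, then, the alkene carbon next to the ketone carries the methoxy group and no hydrogen, and the other alkene carbon carries a hydrogen and no oxygen.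

Two bonds form in this step. C3-C8 is a new carbon-carbon bond, joining the carbon end of the nitrile oxide to the alkene carbon that bears the hydrogen. O2-C5 is a new carbon-oxygen bond, joining the oxygen end of the nitrile oxide to the alkene carbon that bears the methoxy group. C8-C5 drops to a single bond, and C3-N6 drops to a double bond. No bond breaks. The formal charges on N6 and O2 are gone in the product as drawn.

At the saddle point, the reacting atoms C3, N6, O2, C5 and C8 form a ring of five atoms.

The product is bicyclic: the new ring through C3, N6, O2, C5 and C8 shares the bond C8-C5 with the carbocycle. In it, C5 carries two oxygens, the methoxy oxygen and O2, beside the ketone carbon and C8. C8 keeps its hydrogen and its methylene neighbour, and C3 keeps its methyl group. C5 and C8 are drawn as stereocentres with a defined configuration.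

How far a bond has come means the share that it has made of its change in Wiberg bond order between the path's two ends; energies are electronic, at B3LYP-D3(BJ)/def2-SVP, in the gas phase, counted from the complex of the two partners. The step has a barrier of 15.0 kcal/mol and a reaction energy of -29.5 kcal/mol. The saddle point in numbers: C3-C8 2.16 Å (bond order 0.31) and O2-C5 2.56 Å (bond order 0.11). There the two forming bonds have come 22% of their way on the mean; in its class, 1,461 steps computed alike, the median is 26% and eight of ten lie between 21% and 31%: this step lies at the lower edge of that span, within a point of its end. Of these steps the half with a reaction energy of -34.6 kcal/mol or under has its saddle points at a median of 24%, the other half at 29%: in this class the bonds have come less far at the saddle points of the more downhill steps; this step is of the less downhill half. Beside two other classes computed alike, from the most downhill on, each with its median reaction energy and the median of how far the bonds have come at its saddle points: this step's own class, 1,461 steps: -34.6 kcal/mol, 26%; 251 steps of the kind a [2+2] cycloaddition of two ketenes to a 4-alkylidene beta-lactone (the diketene type): -30.8 kcal/mol, 33%; 143 steps of the kind a [2+2] cycloreversion of a beta-lactone to a ketene and a carbonyl compound: +25.4 kcal/mol, 62%. Within 5 points of the median of this step's class: there lie eight of ten or more of its steps, and so much a next step of the class has to allow for; less far the more downhill that next step is. For steps of this kind the more reliable ωB97M-V/def2-TZVP puts the reaction energy about 10 kcal/mol lower than B3LYP-D3(BJ)/def2-SVP does, which would make it about -40 kcal/mol for this step. At ωB97M-V/def2-TZVP the median reaction energy for this step's class would be about -45 kcal/mol in place of -34.6 kcal/mol.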